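A: The forecaster saw only these structures: `C1CCC[NH+:10]1[C@](/C(=C/C(=O)c1cc(-c2[nH]nnn2)ccc1)O)([O-:5])OCC(F)(F)F.[nH:7]1cccc[c:6]1=[O:1]>>c1cc(cc(-c2nnn[nH]2)c1)C(=O)/C=C(/[C@](OCC(F)(F)F)([OH:5])[N:10]1CCCC1)O.[OH:1][c:6]1cccc[n:7]1`. It reasoned that the pyridone would work as a shuttle at both ends.

B: Which bonds change as drawn?

A: O5-H7 and H10-O1 form, while N10-H10 and N7-H7 break.

B: The drawing shows a proton relay via 2-pyridone that turns a zwitterionic tetrahedral adduct into the neutral form.

A: The forecaster argued that the charge-separated adduct should be strongly destabilised in the gas phase. It expected neutralising the neighbouring charges to release considerable energy, and it expected the cost of what it mistook for the less favoured tautomer to offset this only in part; in the gas phase the hydroxypyridine is in fact slightly more stable than the pyridone.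

B: And the proton that reaches O5?

A: The forecaster judged the alkoxide a very strong base and the pyridone nitrogen-hydrogen bond fairly acidic. It concluded that the transfer would be concerted but clearly asynchronous, with H7 running ahead toward O5.

B: What picture of the transition state should come of that?

A: It expected H7 to be mostly delivered to O5, with O5-H7 only slightly longer than a normal hydroxyl bond. It expected N7-H7 to be stretched well beyond a covalent length.

B: And the barrier?

A: The forecaster inferred its barrier from a strongly downhill transfer and a preorganised contact in which both protons should start partly activated.

B: Now the calculation. What stands behind its numbers?

A: The neural network potential OrbMol v2 yielded both energies and geometries. Barriers start from the minimum on the reactant side, as gas-phase electronic energy; in that minimum the molecules form one complex.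

B: What are the energies of the step?

A: This step carries a -0.2 kcal/mol reaction energy, from one end of the path to the other, with the products still together as one complex. At this level, and from complex to complex, the step is less downhill than the forecaster expected. For the climb the computation shows a 5.9 kcal/mol barrier. The blind forecast of 3.0 kcal/mol for the barrier proved 2.9 kcal/mol too low. The barrier is counted from one arrangement and conformer of the partners, and a lower one may exist.

B: Take O5-H7 next. What do the structures show?

A: Compare an O5-H7 distance of 1.00 Å at the product end with O5-H7 of length 1.32 Å at the saddle. The forecast of 1.09 Å for O5-H7 proved 0.23 Å too short. H10-O1 at the transition state, 1.13 Å, is shorter than O5-H7, 1.32 Å.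

B: How far have the bonds around H10 changed?

A: Bond orders are Wiberg's, from GFN2-xTB. The saddle point shows N10-H10 with a bond order of 0.30 at the saddle point and H10-O1 with a bond order of 0.56. Beside them stands O1-C6 with a bond order of 1.28. At O5 the same structure has O5-H7 with a bond order of 0.32. So H10 is further along than H7, and the forecast that H7 would run ahead did not hold.

B: And the length of N10-H10?

A: The geometries give N10-H10 measuring 1.05 Å at the reactant end of the path and an N10-H10 distance of 1.40 Å at the saddle point.

B: That leaves N7-H7. What does the pyridone nitrogen show?

A: The saddle point has N7-H7 with a bond order of 0.56. The optimised structures carry an N7-H7 distance of 1.04 Å at the path's start and an N7-H7 distance of 1.18 Å in the transition structure. The forecast of 1.42 Å for N7-H7 turned out 0.24 Å too long. The potential stands in for ωB97M-V with def2-TZVPD. The energy of the saddle point was lowered by three tenths of a kcal/mol, to agree with DFT on like steps. Electronic energies contain no zero-point energy, while a hydrogen moves in this step.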